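`COc1ccc([C:3]#[N+:2][O-:6])cc1.C[C:5]1=[CH:8]C1`

The bonds change within a ring of five atoms at the saddle point: C3, N2 and O6 come from `COc1ccc([C:3]#[N+:2][O-:6])cc1`, C5 and C8 from `C[C:5]1=[CH:8]C1`. C3 bears the methoxyphenyl group, and O6 carries the formal negative charge next to the positive N2. C5 bears the methyl group, and C8 bears a hydrogen; both are members of a three-membered carbon ring.

What has to happen to reach `COc1ccc([C:3]2=[N:2][O:6][C@@:5]3(C)C[C@@H:8]23)cc1`? Two bonds form. C3-C8 forms between the carbon end of one molecule and the unsubstituted ring carbon of the other. O6-C5 forms between the oxygen end and the methyl-bearing carbon. The triple bond C3-N2 drops to a double bond, and the double bond C8-C5 drops to a single bond. The small carbon ring stays in place, joined along C8-C5 to the new heterocycle.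

How high is the saddle point of this step? A convention is needed before any energy is named: unless something else is named, an energy here is an electronic energy at B3LYP-D3(BJ)/def2-SVP in the gas phase, and a barrier is counted from the separated molecules. The saddle point and the minima on both sides were optimised at B3LYP-D3(BJ)/def2-SVP, and every other level named below is a single point on those geometries. For the climb the calculation finds a 6.0 kcal/mol barrier in electronic energy above the separated molecules at B3LYP-D3(BJ)/def2-SVP in the gas phase. On the product side stands a reaction energy of -68.0 kcal/mol in electronic energy between the separate, relaxed molecules of the two sides at B3LYP-D3(BJ)/def2-SVP in the gas phase.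

What does the triple-zeta basis give with the same functional? The answer is an 8.5 kcal/mol barrier in electronic energy above the separated molecules at B3LYP-D3(BJ)/def2-TZVP//B3LYP-D3(BJ)/def2-SVP in the gas phase. Against the geometry's own level, in electronic energy in the gas phase, the change from B3LYP-D3(BJ)/def2-SVP to B3LYP-D3(BJ)/def2-TZVP//B3LYP-D3(BJ)/def2-SVP raises the barrier, counted from the separated molecules, by 2.4 kcal/mol. The accompanying value for the whole step is a reaction energy of -63.5 kcal/mol in electronic energy between the separate, relaxed molecules of the two sides at B3LYP-D3(BJ)/def2-TZVP//B3LYP-D3(BJ)/def2-SVP in the gas phase.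

What comes out when the second functional is taken with the double-zeta basis? On the same geometries comes a 6.5 kcal/mol barrier in electronic energy above the separated molecules at PBE0-D3(BJ)/def2-SVP//B3LYP-D3(BJ)/def2-SVP in the gas phase. Here, in electronic energy in the gas phase, the change from B3LYP-D3(BJ)/def2-SVP to PBE0-D3(BJ)/def2-SVP//B3LYP-D3(BJ)/def2-SVP moves the barrier, counted from the separated molecules, by 0.5 kcal/mol, which counts as about the same.

And the same functional with the triple-zeta basis? This level has an 8.5 kcal/mol barrier in electronic energy above the separated molecules at PBE0-D3(BJ)/def2-TZVP//B3LYP-D3(BJ)/def2-SVP in the gas phase. As for the shift, in electronic energy in the gas phase, the change from B3LYP-D3(BJ)/def2-SVP to PBE0-D3(BJ)/def2-TZVP//B3LYP-D3(BJ)/def2-SVP raises the barrier, counted from the separated molecules, by 2.5 kcal/mol.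

There remains the third functional, again with both basis sets. With the double-zeta basis, in electronic energy in the gas phase, the change from B3LYP-D3(BJ)/def2-SVP to ωB97X-D/def2-SVP//B3LYP-D3(BJ)/def2-SVP raises the barrier, counted from the separated molecules, by 3.5 kcal/mol. With the triple-zeta basis, in electronic energy in the gas phase, the change from B3LYP-D3(BJ)/def2-SVP to ωB97X-D/def2-TZVP//B3LYP-D3(BJ)/def2-SVP raises the barrier, counted from the separated molecules, by 6.1 kcal/mol.

How does the whole series look side by side? Collected in one line, with the saddle point and the minima on both sides kept as optimised at B3LYP-D3(BJ)/def2-SVP, the barrier in electronic energy above the separated molecules in the gas phase comes to 6.0 kcal/mol at B3LYP-D3(BJ)/def2-SVP, 8.5 kcal/mol at B3LYP-D3(BJ)/def2-TZVP, 6.5 kcal/mol at PBE0-D3(BJ)/def2-SVP, 8.5 kcal/mol at PBE0-D3(BJ)/def2-TZVP, 9.5 kcal/mol at ωB97X-D/def2-SVP and 12.1 kcal/mol at ωB97X-D/def2-TZVP. Outside that comparison, ωB97M-V/def2-TZVP, which benchmarks usually find more accurate, gives this step a barrier of 10.0 kcal/mol and a reaction energy of -74.8 kcal/mol on the same geometries.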